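Here is the step as drawn: `N#C[C:3]1=[C:1](c2ccccn2)[O:5][C:6](=[O:2])[C:10]1=[O:9]>>N#C[C:3]([C:1](c1ccccn1)=[O:5])=[C:10]=[O:9].[C-:6]#[O+:2]`. I read the groups off first. The ring has five members. C3 carries the cyano group, and C1 carries a pyridine ring. O5 ties C1 to C6. C6 holds O2 as a carbonyl oxygen, and its neighbour C10 holds O9 the same way. Two bonds must break: O5-C6 and C6-C10. That frees C6 with O2 as carbon monoxide. In the remaining chain, O5-C1 rises to a double bond, C10-C3 rises to a double bond, and C3-C1 drops to a single bond. The step drawn here, read from left to right, is a loss of carbon monoxide from a furan-2,3-dione to an alpha-oxoketene.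

How high is the climb, and how does the balance end? The forecaster reasoned that C6-C10 was a weak bond between two carbonyl carbons. It expected the cyano group and the pyridine ring to lower the barrier through conjugation in the product. The forecaster reasoned that breaking two sigma bonds would still demand a real climb. The forecaster pictured two sigma bonds traded for a strong carbon-oxygen triple bond and a new ketene double bond. The forecaster concluded that the gain in conjugation would not quite compensate, and that the fragmentation would be uphill in electronic energy.

I want numbers now. The level is ωB97M-V/def2-TZVP//B3LYP-D3(BJ)/def2-SVP in the gas phase, the energies are given in electronic energy and a barrier is counted from the reactant at its lowest located minimum, unless something else is named. I start with the bare climb, and the calculation gives a barrier of 28.8 kcal/mol in electronic energy above the reactant at its lowest located minimum at ωB97M-V/def2-TZVP//B3LYP-D3(BJ)/def2-SVP in the gas phase. The blind forecast of 31.0 kcal/mol for the barrier in electronic energy above the reactant at its lowest located minimum at ωB97M-V/def2-TZVP//B3LYP-D3(BJ)/def2-SVP in the gas phase turned out 2.2 kcal/mol too high.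

I commit to that figure and go through the kinds of energy. Zero-point energy comes next, with a barrier of 25.9 kcal/mol in electronic energy with zero-point energy above the reactant at its lowest located minimum at ωB97M-V/def2-TZVP//B3LYP-D3(BJ)/def2-SVP in the gas phase. The enthalpy of activation is the heat content of the saddle point minus that of the reactant, with zero-point and thermal energy included. Here I find a barrier of 26.7 kcal/mol in enthalpy above the reactant at its lowest located minimum at ωB97M-V/def2-TZVP//B3LYP-D3(BJ)/def2-SVP in the gas phase. Then I take the harmonic free energy, which comes to a barrier of 23.9 kcal/mol in free energy (harmonic, 1 atm) above the reactant at its lowest located minimum at ωB97M-V/def2-TZVP//B3LYP-D3(BJ)/def2-SVP in the gas phase. Treating the low modes after Grimme gives a barrier of 24.7 kcal/mol in free energy (low modes after Grimme, 1 atm) above the reactant at its lowest located minimum at ωB97M-V/def2-TZVP//B3LYP-D3(BJ)/def2-SVP in the gas phase. I switch the standard state last. That leaves a barrier of 23.9 kcal/mol in free energy (harmonic, 1 M) above the reactant at its lowest located minimum at ωB97M-V/def2-TZVP//B3LYP-D3(BJ)/def2-SVP in the gas phase. The Grimme treatment there gives a barrier of 24.7 kcal/mol in free energy (low modes after Grimme, 1 M) above the reactant at its lowest located minimum at ωB97M-V/def2-TZVP//B3LYP-D3(BJ)/def2-SVP in the gas phase.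

Now I keep the structures and change the level. Level after level on the same structures (the saddle point and the minima on both sides, from B3LYP-D3(BJ)/def2-SVP), the barrier in electronic energy above the reactant at its lowest located minimum in the gas phase reads 30.7 kcal/mol at B3LYP-D3(BJ)/def2-SVP, 29.4 kcal/mol at B3LYP-D3(BJ)/6-31G(d), 34.6 kcal/mol at ωB97X-D/def2-SVP and 28.8 kcal/mol at ωB97M-V/def2-TZVP. I check two of these against the geometry's own level. With B3LYP-D3(BJ)/def2-SVP as the reference, B3LYP-D3(BJ)/6-31G(d)//B3LYP-D3(BJ)/def2-SVP gives a barrier, counted from the reactant at its lowest located minimum, that is 1.3 kcal/mol lower, in electronic energy in the gas phase. The second check is this: with B3LYP-D3(BJ)/def2-SVP as the reference, ωB97X-D/def2-SVP//B3LYP-D3(BJ)/def2-SVP gives a barrier, counted from the reactant at its lowest located minimum, that is 3.9 kcal/mol higher, in electronic energy in the gas phase.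

I swap the medium last, taking the continuum models in turn. At B3LYP-D3(BJ)/def2-SVP, in electronic energy, a conductor-like polarizable continuum model of toluene in place of the gas phase raises the barrier, counted from the reactant at its lowest located minimum, by 1.7 kcal/mol, and at B3LYP-D3(BJ)/def2-SVP, in electronic energy, the SMD (solvation model based on density) continuum model of toluene in place of the gas phase raises the barrier, counted from the reactant at its lowest located minimum, by 2.8 kcal/mol. The other solvent comes next. At B3LYP-D3(BJ)/def2-SVP, in electronic energy, a conductor-like polarizable continuum model of acetonitrile in place of the gas phase raises the barrier, counted from the reactant at its lowest located minimum, by 3.3 kcal/mol, and at B3LYP-D3(BJ)/def2-SVP, in electronic energy, the SMD (solvation model based on density) continuum model of acetonitrile in place of the gas phase raises the barrier, counted from the reactant at its lowest located minimum, by 4.7 kcal/mol.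

Now I ask where the step leads. The path has a reaction energy of 12.8 kcal/mol in electronic energy between the minima at the two ends of the path at ωB97M-V/def2-TZVP//B3LYP-D3(BJ)/def2-SVP in the gas phase. The geometry's own level has a reaction energy of 20.7 kcal/mol in electronic energy between the minima at the two ends of the path at B3LYP-D3(BJ)/def2-SVP in the gas phase. Full separation brings a reaction energy of 14.9 kcal/mol in electronic energy between the separate, relaxed molecules of the two sides at ωB97M-V/def2-TZVP//B3LYP-D3(BJ)/def2-SVP in the gas phase. The blind forecast of 7.0 kcal/mol for the reaction energy in electronic energy between the separate, relaxed molecules of the two sides at ωB97M-V/def2-TZVP//B3LYP-D3(BJ)/def2-SVP in the gas phase turned out 7.9 kcal/mol too low.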